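`O=[C:1]=[CH:4]Cl.O=[C:2]=[CH:6]C(F)(F)F`

Which bonds among C1, C2, C4 and C6 have to be made, and which have to be broken? Look at the reaction as drawn: `O=[C:1]=[CH:4]Cl.O=[C:2]=[CH:6]C(F)(F)F>>O=[C:1]1[C@@H:4](Cl)[C:2](=O)[C@H:6]1C(F)(F)F`. The step drawn here, read from left to right, is a [2+2] cycloaddition of two ketenes to a cyclobutane-1,3-dione. What are the two molecules on the left? You have one ketene in which C1 carries the oxygen and is double-bonded to C4, and C4 carries one hydrogen and one chlorine. In the other ketene, C2 carries the oxygen and is double-bonded to C6, and C6 carries one hydrogen and a trifluoromethyl group. What stands on the right? You find one molecule, holding every atom of both ketenes: a four-membered ring of carbon atoms, running C1, C4, C2, C6. Which bonds are new? C4-C2 forms and C1-C6 forms, and each joins a carbon of one ketene to a carbon of the other. Which bonds are gone? Two double bonds are lost as double bonds: C4-C1 drops to a single bond, and C6-C2 drops to a single bond. What do you see at C4 and C6 in the product? Both are stereocentres as drawn, each with its configuration specified.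

All energies are electronic energies in the gas phase; the two levels differ in how the energy is computed, not in the structures: the geometries are those of B3LYP-D3(BJ)/def2-SVP; a reaction energy is the difference between the separate, relaxed molecules of the two sides. The reaction energy of this step is -28.3 kcal/mol at B3LYP-D3(BJ)/def2-SVP, -20.6 kcal/mol at B3LYP-D3(BJ)/def2-TZVP: a shift of +7.7 kcal/mol. Within the class, over 52 counted steps, the shift has a median of +6.9 kcal/mol, eight of ten from +6.0 kcal/mol to +8.0 kcal/mol; this step is not among those counted; it lies inside that span. On a further step of the class, its reaction energy at B3LYP-D3(BJ)/def2-SVP plus 6.9 kcal/mol stands for the one at B3LYP-D3(BJ)/def2-TZVP, with a margin of 1.1 kcal/mol (how far that span reaches from its median); the margin is on the shift between the two levels alone, not on how accurate either level is. On this step: -28.3 kcal/mol plus 6.9 kcal/mol gives -21.4 kcal/mol, against -20.6 kcal/mol at B3LYP-D3(BJ)/def2-TZVP, 0.8 kcal/mol away, inside the margin. For steps of this kind the more reliable ωB97M-V/def2-TZVP puts the reaction energy about 6 kcal/mol lower than B3LYP-D3(BJ)/def2-TZVP does, which would make it about -27 kcal/mol for this step.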